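`CCC[C:7]#[C:5][CH2:1][O:8][C:4](C)=[CH2:2]`

Notes to self. The bond to make is C2-C7 and the bond to break is O8-C1, in `CCC[C:7]#[C:5][CH2:1][O:8][C:4](C)=[CH2:2]>>CCC[C:7]([CH2:2][C:4](C)=[O:8])=[C:5]=[CH2:1]`. The step drawn here, read from left to right, is a propargyl Claisen-type [3,3]-sigmatropic rearrangement to an allene.

Reading the reactant along the chain: C2 is the methylene end of a double bond to C4, and C4 also carries a methyl group and O8. O8 links across to the methylene carbon C1, C1 is attached to the alkyne carbon C5, and the other alkyne carbon, C7, carries the propyl chain. The new bond joins the two far ends of that chain. The reacting atoms at the transition state form a ring of six atoms: C2, C4, O8, C1, C5 and C7.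

The drawing also demands changes in the bonds between those ends. C4-O8 rises to a double bond, which gives the ketone. C2-C4 drops to a single bond. C1-C5 rises to a double bond, while C5-C7 goes from triple to double, so C5 becomes the middle carbon of the allene.

Open questions for this step. How high is the barrier? From which starting point is it counted? What happens to the number when the structures stay put and the energy comes from another method? And where does the step end up?

Conventions for everything below: the level is ωB97M-V/def2-TZVP//B3LYP-D3(BJ)/def2-SVP in the gas phase, the energies are given in electronic energy and a barrier is counted from the reactant at its lowest located minimum, unless something else is named. For the standard count, the calculation gives a 31.9 kcal/mol barrier at ωB97M-V/def2-TZVP//B3LYP-D3(BJ)/def2-SVP in the gas phase, in electronic energy, above the reactant at its lowest located minimum.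

Now the starting point. The path has a minimum at its reactant end, and that minimum serves as a zero of its own. Counting from there, the same saddle point has a 29.4 kcal/mol barrier at ωB97M-V/def2-TZVP//B3LYP-D3(BJ)/def2-SVP in the gas phase, in electronic energy, above the minimum at the reactant end of the path.

Next, the method used for the energy. One set of structures, the saddle point and the minima on both sides as optimised at B3LYP-D3(BJ)/def2-SVP, gives a barrier in electronic energy above the reactant at its lowest located minimum in the gas phase of 27.1 kcal/mol at B3LYP-D3(BJ)/def2-SVP, 26.4 kcal/mol at B3LYP-D3(BJ)/def2-TZVP, 32.9 kcal/mol at ωB97X-D/def2-SVP, 32.3 kcal/mol at ωB97X-D/def2-TZVP and 31.9 kcal/mol at ωB97M-V/def2-TZVP.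

Each of these can also be set against the method that produced the geometries. With B3LYP-D3(BJ)/def2-SVP as the reference, B3LYP-D3(BJ)/def2-TZVP//B3LYP-D3(BJ)/def2-SVP moves the barrier, counted from the reactant at its lowest located minimum, by no more than 0.7 kcal/mol, in electronic energy in the gas phase: the two values count as about the same. Changing the functional gives a second entry for the notes: with B3LYP-D3(BJ)/def2-SVP as the reference, ωB97X-D/def2-SVP//B3LYP-D3(BJ)/def2-SVP gives a barrier, counted from the reactant at its lowest located minimum, that is 5.8 kcal/mol higher, in electronic energy in the gas phase. The third entry comes from changing the functional and the basis set: with B3LYP-D3(BJ)/def2-SVP as the reference, ωB97X-D/def2-TZVP//B3LYP-D3(BJ)/def2-SVP gives a barrier, counted from the reactant at its lowest located minimum, that is 5.2 kcal/mol higher, in electronic energy in the gas phase.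

Last question: where does the step lead? The step has a -23.9 kcal/mol reaction energy at B3LYP-D3(BJ)/def2-SVP in the gas phase, in electronic energy, between the minima at the two ends of the path. The path ends with a -23.3 kcal/mol reaction energy at ωB97M-V/def2-TZVP//B3LYP-D3(BJ)/def2-SVP in the gas phase, in electronic energy, between the minima at the two ends of the path.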